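`C/[N+:4]([CH2-:3])=[CH:8]/[C:2](C)=O.COC[CH:6]=[CH2:9]`

C8 carries an acetyl group and a double bond to N4. N4 bears a methyl group and a positive formal charge, and its neighbour C3 is a methylene end with a negative formal charge. On the other partner, C6 carries the methoxymethyl group and C9 is a bare methylene end. The whole step is drawn as `C/[N+:4]([CH2-:3])=[CH:8]/[C:2](C)=O.COC[CH:6]=[CH2:9]>>COC[C@@H:6]1[C@@H:8]([C:2](C)=O)[N:4](C)[CH2:3][CH2:9]1`.

The step drawn here, read from left to right, is a 1,3-dipolar cycloaddition of an azomethine ylide to an alkene.

Which bonds change? Two bonds form, C8-C6 and C3-C9, and C6-C9 and N4-C8 each drop to a single bond. The product holds a five-membered ring with one nitrogen in it.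

What might one foresee from these structures? The forecaster reasoned that the acetyl group on C8 would delocalise the negative charge and make the dipole less reactive than a bare ylide. The forecaster judged the methoxymethyl group a weak donor and the alkene essentially unactivated. The forecaster thought that an alkene with no accepting group would leave a moderately large orbital gap and so raise the barrier. The forecaster expected two new sigma bonds in place of a pi bond and the delocalised ylide system to make the reaction strongly downhill. The lost conjugation of the acetyl group should reduce that gain somewhat.

How high is the barrier? One convention comes first: unless the sentence names something else, read every energy as electronic energy at ωB97M-V/def2-TZVP on geometries from B3LYP-D3(BJ)/def2-SVP in the gas phase and every barrier as measured from the separated molecules. The calculation arrives at a barrier that comes to 3.5 kcal/mol in electronic energy above the separated molecules at ωB97M-V/def2-TZVP//B3LYP-D3(BJ)/def2-SVP in the gas phase. The blind forecast of 14.0 kcal/mol for the barrier in electronic energy above the separated molecules at ωB97M-V/def2-TZVP//B3LYP-D3(BJ)/def2-SVP in the gas phase lies 10.5 kcal/mol over the calculated value.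

What happens to this number as the kind of energy changes? Zero-point energy is the vibrational energy that a molecule keeps even in its lowest vibrational state. With this term the step shows a barrier that comes to 5.1 kcal/mol in electronic energy with zero-point energy above the separated molecules at ωB97M-V/def2-TZVP//B3LYP-D3(BJ)/def2-SVP in the gas phase. Enthalpy comes next, with a barrier that comes to 4.5 kcal/mol in enthalpy above the separated molecules at ωB97M-V/def2-TZVP//B3LYP-D3(BJ)/def2-SVP in the gas phase. The barrier, counted from the separated molecules, moves by 1.0 kcal/mol when enthalpy takes the place of electronic energy at B3LYP-D3(BJ)/def2-SVP in the gas phase: the two values count as about the same.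

Free energy then brings a barrier that comes to 18.3 kcal/mol in free energy (harmonic, 1 atm) above the separated molecules at ωB97M-V/def2-TZVP//B3LYP-D3(BJ)/def2-SVP in the gas phase. The barrier, counted from the separated molecules, rises by 14.8 kcal/mol when free energy (harmonic, 1 atm) takes the place of electronic energy at B3LYP-D3(BJ)/def2-SVP in the gas phase. The treatment of the low modes leaves a barrier that comes to 18.7 kcal/mol in free energy (low modes after Grimme, 1 atm) above the separated molecules at ωB97M-V/def2-TZVP//B3LYP-D3(BJ)/def2-SVP in the gas phase. The standard state comes last, and the harmonic treatment then yields a barrier that comes to 16.4 kcal/mol in free energy (harmonic, 1 M) above the separated molecules at ωB97M-V/def2-TZVP//B3LYP-D3(BJ)/def2-SVP in the gas phase. With the low modes treated as before, the step shows a barrier that comes to 16.8 kcal/mol in free energy (low modes after Grimme, 1 M) above the separated molecules at ωB97M-V/def2-TZVP//B3LYP-D3(BJ)/def2-SVP in the gas phase.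

Where does the step lead? The path ends in a reaction energy that comes to -48.2 kcal/mol in electronic energy between the minima at the two ends of the path at ωB97M-V/def2-TZVP//B3LYP-D3(BJ)/def2-SVP in the gas phase. The same two minima show a reaction energy that comes to -40.2 kcal/mol in electronic energy between the minima at the two ends of the path at B3LYP-D3(BJ)/def2-SVP in the gas phase. The two sides stand at a reaction energy that comes to -59.4 kcal/mol in electronic energy between the separate, relaxed molecules of the two sides at ωB97M-V/def2-TZVP//B3LYP-D3(BJ)/def2-SVP in the gas phase. The blind forecast of -38.0 kcal/mol for the reaction energy in electronic energy between the separate, relaxed molecules of the two sides at ωB97M-V/def2-TZVP//B3LYP-D3(BJ)/def2-SVP in the gas phase lies 21.4 kcal/mol over the calculated value.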